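`[CH2:4]=[N+:8]=[N-:9].CCO[C:5]1=[CH:1]CCCC1`

Five atoms stand in the ring where the bonds change: C4, N8 and N9 from one molecule, C5 and C1 from the other. The whole step as drawn is `[CH2:4]=[N+:8]=[N-:9].CCO[C:5]1=[CH:1]CCCC1>>CCO[C@:5]12CCCC[C@H:1]1[CH2:4][N:8]=[N:9]2`. The step drawn here, read from left to right, is a 1,3-dipolar cycloaddition of a diazo compound to an alkene.

What must be settled at the start is what the drawing itself commits us to. C4 is the methylene carbon of the diazo molecule and N9 its terminal nitrogen. C5 carries the ethoxy group, C1 carries a hydrogen, and the two share the double bond of a six-membered ring. C4-C1 forms, and N9-C5 forms in the same step. C1-C5 drops to a single bond, and C4-N8 drops to a single bond. The product has a five-membered ring holding both nitrogens, fused at C1-C5 to the six-membered ring.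

That much is drawing, and a drawing carries no energy. A sceptic has three things to ask. How high is the saddle point of this step? Counted from what? And what becomes of the figure when the method alone is exchanged and the structures stay untouched?

A height carries meaning once its terms are fixed. The setting, unless another is named: electronic energy, ωB97M-V/def2-TZVP//B3LYP-D3(BJ)/def2-SVP, the gas phase, with a barrier measured from the separated molecules. For this step the calculation finds a 24.2 kcal/mol barrier above the separated molecules, in electronic energy at ωB97M-V/def2-TZVP//B3LYP-D3(BJ)/def2-SVP in the gas phase.

A barrier is a difference, and a difference needs a starting point. The same saddle point also carries a 25.4 kcal/mol barrier above the complex of the two partners, in electronic energy at ωB97M-V/def2-TZVP//B3LYP-D3(BJ)/def2-SVP in the gas phase. How far apart do the two zeros lie at the level of the geometries themselves? Counted from the complex of the two partners the barrier in electronic energy at B3LYP-D3(BJ)/def2-SVP in the gas phase is 3.1 kcal/mol higher than counted from the separated molecules. One caution: in a basis of this size each partner borrows the other's basis functions once the two are close, which lowers the complex and the transition state by a few kcal/mol against the separated molecules (basis-set superposition).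

That leaves the third question: what does the height become on fixed structures, method by method? The barrier in electronic energy above the separated molecules in the gas phase, always with the saddle point and the minima on both sides as optimised at B3LYP-D3(BJ)/def2-SVP, comes to 19.9 kcal/mol at B3LYP-D3(BJ)/def2-SVP, 26.1 kcal/mol at M06-2X/def2-TZVP, 20.1 kcal/mol at PBE0-D3(BJ)/def2-SVP, 23.7 kcal/mol at ωB97X-D/def2-SVP and 24.2 kcal/mol at ωB97M-V/def2-TZVP. Each value has to be read against the level that supplied the geometries. For one replacement, in electronic energy in the gas phase, the change from B3LYP-D3(BJ)/def2-SVP to M06-2X/def2-TZVP//B3LYP-D3(BJ)/def2-SVP raises the barrier, counted from the separated molecules, by 6.2 kcal/mol. For a second, in electronic energy in the gas phase, the change from B3LYP-D3(BJ)/def2-SVP to ωB97X-D/def2-SVP//B3LYP-D3(BJ)/def2-SVP raises the barrier, counted from the separated molecules, by 3.8 kcal/mol. A third comparison remains: in electronic energy in the gas phase, the change from B3LYP-D3(BJ)/def2-SVP to PBE0-D3(BJ)/def2-SVP//B3LYP-D3(BJ)/def2-SVP moves the barrier, counted from the separated molecules, by 0.2 kcal/mol: the two values count as about the same.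

Where does the step lead, once the new ring stands? The step shows a -26.8 kcal/mol reaction energy between the minima at the two ends of the path, in electronic energy at B3LYP-D3(BJ)/def2-SVP in the gas phase. The same step shows a -35.1 kcal/mol reaction energy between the minima at the two ends of the path, in electronic energy at ωB97M-V/def2-TZVP//B3LYP-D3(BJ)/def2-SVP in the gas phase.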